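`C[c:1]1[c:9](N)o[cH:5][cH:4]1`

One bond has to be made here: C9-C5 forms. Nothing on the list has to be cut. I start from `C[c:1]1[c:9](N)o[cH:5][cH:4]1`, a five-membered ring with one oxygen, an amino group on C9 and a methyl group on C1. C9 and C5 are the two carbons next to the ring oxygen. I join them across the ring. Now oxygen, C9 and C5 make a three-membered ring, and C1, C4, C5 and C9 make a four-membered ring. The two small rings share the new bond. That gives `C[C:1]1=[CH:4][C@@H:5]2O[C@@:9]21N`.

I move the double bonds next. C9-C1 drops to a single bond. C5-C4 drops to a single bond. C1-C4 rises to a double bond. The count of bonds at each carbon comes out right, and I commit to this picture: one ring closure and one double bond moved, all in the same step.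

Now the questions. How high is the saddle point above the starting ring? How far apart in energy are the two ends of the path? And what does the barrier come to when other levels are put on the optimised structures?

I need a convention before any energy: unless something else is named, an energy here is an electronic energy at B3LYP-D3(BJ)/def2-SVP in the gas phase, and a barrier is counted from the minimum at the reactant end of the path. For the geometry's own level, the calculation finds a barrier of 90.3 kcal/mol in electronic energy above the minimum at the reactant end of the path at B3LYP-D3(BJ)/def2-SVP in the gas phase. The product end is my next stop, and there I get a reaction energy in electronic energy between the minima at the two ends of the path at B3LYP-D3(BJ)/def2-SVP in the gas phase that comes to 68.6 kcal/mol.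

I keep the structures and take away the dispersion term in the name. The single points yield a barrier of 89.9 kcal/mol in electronic energy above the minimum at the reactant end of the path at B3LYP/def2-SVP//B3LYP-D3(BJ)/def2-SVP in the gas phase. As for the shift, set against B3LYP-D3(BJ)/def2-SVP, B3LYP/def2-SVP//B3LYP-D3(BJ)/def2-SVP moves the barrier, counted from the minimum at the reactant end of the path, by 0.4 kcal/mol, which counts as about the same, both in electronic energy in the gas phase. Between the ends of the path I read a reaction energy in electronic energy between the minima at the two ends of the path at B3LYP/def2-SVP//B3LYP-D3(BJ)/def2-SVP in the gas phase that comes to 68.0 kcal/mol.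

Then the remaining level. It comes out with a barrier of 89.2 kcal/mol in electronic energy above the minimum at the reactant end of the path at M06-2X/def2-TZVP//B3LYP-D3(BJ)/def2-SVP in the gas phase. For the two ends it has a reaction energy in electronic energy between the minima at the two ends of the path at M06-2X/def2-TZVP//B3LYP-D3(BJ)/def2-SVP in the gas phase that comes to 64.0 kcal/mol. For the shift of the barrier, set against B3LYP-D3(BJ)/def2-SVP, M06-2X/def2-TZVP//B3LYP-D3(BJ)/def2-SVP lowers the barrier, counted from the minimum at the reactant end of the path, by 1.1 kcal/mol, both in electronic energy in the gas phase.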